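`C[O:7]/[C:8](O)=[C:3](/C)[C:4]#N`

The ring of atoms in which the bonds change has four members at the saddle point, O7, C8, C3 and C4, in the step `C[O:7]/[C:8](O)=[C:3](/C)[C:4]#N>>C[O:7][C:4]#N.C[C:3]#[C:8]O`. This step is classed by the bonds that change in it: a carbon-oxygen bond forms, a carbon-carbon bond breaks, a carbon-oxygen bond breaks and a carbon-carbon double bond becomes a triple bond; the other members are steps that start from one molecule, taken from a public data set and computed anew, that share this pattern. Of a structure only the changing bonds, and which of them have an atom in common, decide on membership; 10 non-hydrogen atoms is the largest member's size. The reactant is a nitrile and an alkene in one: the drawn double bond joins C8 to C3, and all four positions on it are taken. C8 carries two oxygens, the methoxy oxygen O7 and a hydroxyl group. C3 carries a methyl group and the cyano carbon C4. As drawn, O7 and C4 stand on the same side of that double bond, with no direct link between them. O7-C4 forms. C8-O7 breaks, C3-C4 breaks, and C8-C3 becomes a triple bond. One molecule gives two. In methyl cyanate, O7 bears its methyl group and C4, and C4 bears O7 and its nitrogen. In the other product, an alkynol, C8 bears the hydroxyl group and the new triple bond to C3, and C3 bears the methyl group at the far end of that triple bond. Measured from the minimum at the reactant end of the path, the two barriers share one level, B3LYP-D3(BJ)/def2-SVP in the gas phase, which also gave geometries and harmonic frequencies; in this class one molecule passes through the saddle point. The energy that vibrations keep at absolute zero, the zero-point energy, differs between starting point and saddle point: that difference is added to the electronic barrier. This step's barrier: 98.6 kcal/mol in electronic energy, 95.4 kcal/mol with zero-point energy; the correction is -3.2 kcal/mol. In the 78 steps counted for this class the median correction is -3.4 kcal/mol, four in five from -4.2 kcal/mol to -2.4 kcal/mol; this step's correction lies inside that range. For a further step of the class: its electronic barrier less 3.4 kcal/mol, margin 1.0 kcal/mol: enough in at least four of five counted steps. On this step the rule predicts 95.2 kcal/mol, the calculation finds 95.4 kcal/mol, 0.2 kcal/mol away, inside the margin.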